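`[H]/N=[C:4](/C)[C:3](=[O:8])[C:2](=C)C`

Which bonds among C2, C3 and C4 have to be made and broken in `[H]/N=[C:4](/C)[C:3](=[O:8])[C:2](=C)C>>[O+:8]#[C-:3].[H]/N=[C:4](/C)[C:2](=C)C`? A class here gathers steps in which the same bonds change; in this step a carbon-carbon bond forms, two carbon-carbon bonds break and a carbon-oxygen double bond becomes a triple bond; its fellow members are steps that start from one molecule, from two public data sets, recomputed here. Membership goes by the changing bonds and by which of them share an atom, not by what else the molecule bears; the largest member has 10 non-hydrogen atoms.

The starting material is one open-chain molecule built around a ketone. C3 carries the doubly bonded O8 and sits between two carbons. On one side stands C4, an imine carbon: it bears a methyl group and a double bond to a nitrogen that carries one hydrogen. On the other side stands C2, an alkene carbon: it bears a methyl group and a double bond to a terminal methylene group. In the reactant, the only link between C2 and C4 runs through C3. C3-C4 breaks and C3-C2 breaks, and C4-C2 forms as a new bond. At the saddle point C2, C3 and C4 form a three-membered ring, with O8 outside it. C3 leaves with O8 as carbon monoxide, a molecule of two atoms drawn with a carbon-oxygen triple bond, a formal negative charge on C3 and a formal positive charge on O8. The other product has C4 and C2 bonded directly: C4 now bears nitrogen, methyl and C2, and C2 bears methylene, methyl and C4.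

In this class one molecule passes through the saddle point; level, geometries and harmonic frequencies: B3LYP-D3(BJ)/def2-SVP, gas phase; both barriers count from the minimum at the reactant end of the path. Vibrations keep half a quantum each even at absolute zero: the zero-point energy; its change on the way to the saddle point goes into the barrier. This step's barrier: 75.5 kcal/mol in electronic energy, 72.2 kcal/mol with zero-point energy; the correction is -3.3 kcal/mol. Among 36 steps of this class the correction runs from -4.1 kcal/mol to -2.7 kcal/mol in four cases of five, with -3.2 kcal/mol as its median; the step told here lies inside that range. The rule to carry over: electronic barrier less 3.2 kcal/mol gives the barrier with zero-point energy, within 0.9 kcal/mol for at least four in five counted steps. For this step the median correction gives 72.3 kcal/mol, the computed barrier 72.2 kcal/mol: a gap of 0.1 kcal/mol, inside the margin.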